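How far along its path does the saddle point of the step `CC(=O)[C:8]#[N+:3][O-:2].CO[C:6]#[C:9]C>>CO[c:6]1[o:2][n:3][c:8](C(C)=O)[c:9]1C` lie, and where does that place the step among others of its class?

Two bonds have to be made: C8-C9 and O2-C6. No bond is drawn as broken outright. Three further bonds stay between the same atoms: N3-O2, C8-N3 and C9-C6.

One reactant, `CC(=O)[C:8]#[N+:3][O-:2]`, holds the chain C8, N3, O2. C8 is triple-bonded to N3, N3 carries the formal positive charge and O2 carries the formal negative charge. The other reactant, `C[C:9]#[C:6]OC`, has its triple bond between C6 and C9. The product, `CO[c:6]1[o:2][n:3][c:8](C(C)=O)[c:9]1C`, holds C8, C9, C6, O2 and N3 in one isoxazole ring and is drawn with no formal charges.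

The step drawn here, read from left to right, is a 1,3-dipolar cycloaddition of a nitrile oxide to an alkyne.

The carbon end of the nitrile oxide, C8, bonds to C9 of the alkyne, and the oxygen end, O2, bonds to C6, so the two new bonds close the ring. The drawing shows C8-N3 as a triple bond in the reactant and as a ring bond of the isoxazole in the product, and C9-C6 likewise. N3-O2 is drawn as a single bond on both sides.

Each carbon at the reacting atoms bears one group. C8 bears an acetyl group, attached through its carbonyl carbon. C6 bears a methoxy group, attached through the ether oxygen. C9 bears a methyl group. N3 and O2 bear no group, and no hydrogen stands on any of the reacting atoms. In the product C6 is therefore joined to two oxygens, O2 of the ring and the oxygen of the methoxy group. The methyl-bearing C9 lies between C6 and the acetyl-bearing C8, and N3 is bonded to C8 and O2.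

A path was followed from the saddle point down to both ends, the complex of the two reactants on one side and the product on the other. At the saddle point the reacting atoms C8, C9, C6, O2 and N3 form a ring of five atoms.

Counted from the complex of the two partners, the energies are electronic, at B3LYP-D3(BJ)/def2-SVP in the gas phase; how far a bond has come is measured by the share made of its change in Wiberg bond order from end to end of the path. The barrier comes to 13.8 kcal/mol, the reaction energy to -83.2 kcal/mol. At the saddle point C8-C9 measures 2.05 Å (bond order 0.33) and O2-C6 measures 3.38 Å (bond order 0.08). The 118 steps of its class, computed alike, have a median of 18% for how far the two forming bonds have come at the saddle point, and eight of ten lie between 16% and 20%; here it is 17% on the mean: this step lies at the lower edge of that span, within a point of its end. Cut in two at their median reaction energy, -76.2 kcal/mol, these steps part so: the more downhill half has its saddle points at a median of 17%, the other half at 19%: in this class the bonds have come less far at the saddle points of the more downhill steps; this step is of the more downhill half. Beside two other classes computed alike, from the most downhill on, each with its median reaction energy and the median of how far the bonds have come at its saddle points: this step's class, 118 steps: -76.2 kcal/mol, 18%; a 1,3-dipolar cycloaddition of an azimine to an alkene, 45 steps: -26.9 kcal/mol, 39%; a 1,3-dipolar cycloaddition of nitrous oxide to an alkene, 71 steps: +0.9 kcal/mol, 42%. Within 2 points of the median of this step's class: there lie eight of ten or more of its steps, and so much a next step of the class has to allow for; less far the more downhill that next step is. At the more reliable ωB97M-V/def2-TZVP the median reaction energy for the 1,3-dipolar cycloaddition of nitrous oxide to an alkene would be about -5 kcal/mol in place of +0.9 kcal/mol, so over half of the steps counted for it are downhill, not uphill.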